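In the reaction drawn as `CC(C)/[CH:5]=[S+:3]/[O-:1].C[C:6](C=O)=[CH2:8]>>CC(C)[C@H:5]1[S:3][O:1][CH2:8][C@@:6]1(C)C=O`, an isopropyl group and a hydrogen sit on C5, a methyl group and a formyl group sit on C6, and C8 is a methylene end. The sulfur-containing reactant `CC(C)/[CH:5]=[S+:3]/[O-:1]` is a three-atom chain of C5, S3 and O1, with a double bond between C5 and S3, a formal positive charge on S3 and a formal negative charge on O1. The ends of this chain are C5 and O1, and the isopropyl group stands on the carbon end. The other reactant, the aldehyde `[CH2:8]=[C:6](C)C=O`, brings a two-atom unit, the double bond C6-C8, and its formyl group stands directly on C6. The aldehyde carbonyl group is drawn unchanged on both sides of the reaction. The product `CC(C)[C@H:5]1[S:3][O:1][CH2:8][C@@:6]1(C)C=O` is a five-membered ring. Reading round it, C5 is joined to S3, S3 to O1, O1 to C8, C8 to C6, and C6 back to C5. The ends of the two units are thus paired in one particular way: C5 meets the substituted carbon C6, and O1 meets the methylene end C8. Two new bonds form, C5-C6 and O1-C8, in the same step. C5-S3 drops to a single bond, and C6-C8 drops to a single bond. In the product as drawn, S3 and O1 carry no formal charge, and C5 and C6 are stereocentres. C6 is bonded to four carbon atoms: the methyl carbon, the formyl carbon, C5 and C8. At the saddle point the reacting atoms form a ring of five atoms, and the shape is endo, with the aldehyde carbonyl group s-trans to the reacting double bond C6-C8.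

Each number in a solvent rests on single points at the gas-phase geometries, in electronic energy at B3LYP-D3(BJ)/def2-SVP, and is set against the gas phase; the barrier is counted from the complex of the two partners; up to 0.5 kcal/mol counts as about the same. For this ring closure the calculation finds a barrier of 13.4 kcal/mol in the gas phase. In acetonitrile the conductor-like model raises the barrier by 0.7 kcal/mol and SMD raises it by 0.1 kcal/mol: the second counts as about the same as in the gas phase. In toluene the conductor-like model raises the barrier by 0.4 kcal/mol and SMD lowers it by 0.1 kcal/mol: both count as about the same as in the gas phase. Between the two solvents in the conductor-like model the barrier differs by 0.3 kcal/mol, which counts as about the same. Charges are IAO charges. The labelled atoms are O1, S3 and C5 of the sulfur-containing reactant and C6 and C8 of the aldehyde; at them C5-C6 and O1-C8 form, C5-S3 and C6-C8 drop to single bonds, and S3-O1 is drawn single on both sides. The labelled atoms bear 0.55 e less charge, whatever its sign, at the transition state than at the reactant end of the path. Take 100 steps computed alike whose labelled atoms bear over 0.10 e less charge, signs aside, at the transition state: acetonitrile in the conductor-like model lowers the barrier in 31 of them, leaves it about the same in 36 and raises it in 33; this step is among the 33 with the higher barrier; in SMD acetonitrile leaves this step's barrier about the same. The def2-SVP basis is too small for the bonds of oxidised sulfur. This step's gas-phase barrier is better taken from ωB97M-V/def2-TZVP, which on the same geometries gives 22.0 kcal/mol.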